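`[H]/N=[CH:9]/[NH2:2].[H]/N=[CH:5]/N`

What do C9-C5, N2-H5, C5-H5 and N2-C9 do in `[H]/N=[CH:9]/[NH2:2].[H]/N=[CH:5]/N>>[H]/N=[CH:9]/[C:5](N)=N\[H].[NH3:2]`? The class of this step gathers steps that start from two molecules, drawn from a public data set and recomputed at one level, in each of which, as here, a carbon-carbon bond forms, a hydrogen-nitrogen bond forms, a carbon-hydrogen bond breaks and a carbon-nitrogen bond breaks. Membership goes by the changing bonds and by which of them share an atom, not by what else the molecules bear; the largest member has 10 non-hydrogen atoms.

Which molecules meet? Both reactants are one compound, `[H]/N=C/N`, drawn twice. One molecule, `[H]/N=[CH:9]/[NH2:2]`, brings C9 and its amino nitrogen N2. The other, `[H]/N=[CH:5]/N`, brings C5 and the hydrogen H5 on it.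

What else sits at the reacting atoms? C9 carries a hydrogen and a double bond to an imine nitrogen. C5 carries a double bond to an imine nitrogen and a single bond to an amino nitrogen. N2 carries two hydrogens.

Where does each atom find its new partner? C5-H5 breaks, and the former H5 is bound to N2 through the new bond N2-H5. N2-C9 breaks, and C9 is bound to C5 through the new bond C9-C5. At the saddle point the reacting atoms C9, C5, H5 and N2 form a ring of four atoms.

What is new in the products? One product, `[H]/N=[CH:9]/[C:5](N)=N\[H]`, has a carbon-carbon bond: C9 now bears C5 in place of N2, and C5 bears C9 in place of H5. The other, `[NH3:2]`, is ammonia, and N2 now bears three hydrogens, the former H5 among them.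

In this class two molecules meet at the saddle point; its barriers here are measured from the separated molecules, at B3LYP-D3(BJ)/def2-SVP, gas phase, on that level's own geometries and harmonic frequencies. Vibrations keep half a quantum each even at absolute zero: the zero-point energy; its change on the way to the saddle point goes into the barrier. In electronic energy the barrier is 70.8 kcal/mol, with zero-point energy 69.6 kcal/mol: this step's correction comes to -1.2 kcal/mol. In the 130 steps counted for this class the median correction is -1.6 kcal/mol, four in five from -2.6 kcal/mol to -0.4 kcal/mol; this step's correction lies inside that range. With only the electronic barrier of a further step in hand: take off 1.6 kcal/mol, keep 1.2 kcal/mol as margin; at least four of five counted steps lay inside. Tried on this step: 70.8 kcal/mol with 1.6 kcal/mol taken off comes to 69.2 kcal/mol; the calculation gives 69.6 kcal/mol: 0.4 kcal/mol off, inside the margin.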